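To the forecaster, the first thing to see in the two structures was a match in polarity. The step as drawn is `[CH2:8]=[S+:4][O-:7].C[C:2](C)=[CH:9]C=O>>C[C:2]1(C)[O:7][S:4][CH2:8][C@@H:9]1C=O`. The step drawn here, read from left to right, is a 1,3-dipolar cycloaddition of a sulfine (a thiocarbonyl oxide) to an alkene. Partner A is `[CH2:8]=[S+:4][O-:7]`, which bears S4, O7 and C8, and partner B is `C[C:2](C)=[CH:9]C=O`, which bears C2 and C9. Read off the drawing, C2 carries two methyl groups, C9 carries a hydrogen and the formyl group, and C8 is a methylene end. S4 bears a formal positive charge and O7 a formal negative one. C8-C9 and O7-C2 are the new bonds, and a five-membered ring closes through C2, O7, S4, C8 and C9.

What can be foreseen from that alone? The forecaster reasoned that the aldehyde would make C2 the electrophilic end of the double bond. It reasoned that O7 would be the most nucleophilic end of the dipole. The forecaster expected the strongest orbital contact between those two atoms. Yet the forecaster argued that a carbon with two methyl groups would resist close approach, and that this would push O7-C2 outward. C8-C9 was thought to be able to tighten more freely. The forecaster concluded that C8-C9 would be the shorter forming bond and that O7-C2 would be the longer. On the height of the climb, the forecaster reasoned that the two methyl groups and the lost conjugation would raise the barrier, and that the match in polarity would restrain it. The forecaster pictured forming bonds still above their final lengths, with pyramidalization begun. It concluded that the transition state would be central.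

All of that rests on drawings, and each part of it needs its own test. What has to be settled before anything else? Whether a single saddle point joins the two sides, or whether the path pauses somewhere between them. The calculation locates a structure with a single imaginary frequency of 411i cm-1, and along the path the bonds change in one stage.

How long are the forming bonds at that point? The saddle point has C8-C9 at 2.31 Å at the transition state. The forecast of 2.15 Å for C8-C9 is 0.16 Å shorter than the calculated value. Next comes O7-C2 at 2.09 Å. The forecast of 2.25 Å for O7-C2 is 0.16 Å longer than the calculated value. The blind forecast that C8-C9 would be the shorter forming bond does not hold: O7-C2 is the shorter.

What do those distances have to reach? The finished ring closes with C8-C9 at 1.53 Å at the product end of the path and O7-C2 at 1.44 Å. And which of the two contacts carries the motion across the saddle point? C8-C9 makes up 61% of the stretching of the two forming bonds in the imaginary mode, and O7-C2 makes up 39% of the stretching of the two forming bonds in the imaginary mode.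

Distances come in ångström, so a sceptic still wants a measure of how far each bond has come. By bond order is meant the Wiberg bond order in the IAO basis, by charge the IAO charge, at B3LYP-D3(BJ)/def2-SVP. The forming bonds stand with a bond order of 0.34 for C8-C9 at the transition state and a bond order of 0.33 for O7-C2. The bonds that the partners bring along stand with a bond order of 1.41 for C8-S4, a bond order of 1.36 for C9-C2 and a bond order of 1.12 for S4-O7. Set against the ring, C8-C9 has covered 33% of the way to its product bond order, and O7-C2 has covered 35% of the way to its product bond order. Does either contact run apart from the other? At the transition state, O7-C2 and C8-C9 are about equally far along. The two forming bonds have made 34% of their change in bond order on average at the transition state. The blind forecast that the transition state would be central does not hold: the transition state is early.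

What remains is the energy, and here the terms must be fixed before any figure means anything. What follows is electronic energy at ωB97M-V/def2-TZVP on geometries from B3LYP-D3(BJ)/def2-SVP in the gas phase wherever nothing else is named, with each barrier counted from the separated molecules. What does it cost to bring each partner into the shape of the saddle point? The electronic distortion energy of partner B at B3LYP-D3(BJ)/def2-SVP in the gas phase, 10.3 kcal/mol, is smaller than that of partner A, 12.5 kcal/mol. What comes back once the two meet in that shape? The pair has an electronic interaction energy of -16.3 kcal/mol between the two distorted partners at the transition state at B3LYP-D3(BJ)/def2-SVP in the gas phase. How do the two ends of the step compare? The calculation arrives at a reaction energy of -35.5 kcal/mol in electronic energy between the separate, relaxed molecules of the two sides at ωB97M-V/def2-TZVP//B3LYP-D3(BJ)/def2-SVP in the gas phase.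

And how high is the climb itself, given that the answer may depend on the functional? In the calculation, with the saddle point and the minima on both sides kept as optimised at B3LYP-D3(BJ)/def2-SVP, the barrier in electronic energy above the separated molecules in the gas phase comes to 6.4 kcal/mol at B3LYP-D3(BJ)/def2-SVP, 8.6 kcal/mol at M06-2X/6-31G(d), 13.5 kcal/mol at PBE0-D3(BJ)/def2-TZVP, 11.8 kcal/mol at ωB97X-D/def2-SVP and 16.4 kcal/mol at ωB97M-V/def2-TZVP. The blind forecast of 17.0 kcal/mol for the barrier in electronic energy above the separated molecules at ωB97M-V/def2-TZVP//B3LYP-D3(BJ)/def2-SVP in the gas phase lies 0.6 kcal/mol over the calculated value and counts as a hit.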